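`c1(Cl)c(C)[nH:7][c:1]([C:6](=[O:4])[N:2]([c:3]2sc3c(n2)ccc(C(=O)O)c3)[CH:5]2CC2)c1Cl`

Rings first: a pyrrole carrying a methyl group and two chlorines joins through C1 to the carbonyl carbon C6, and N2 on that carbonyl holds a benzothiazole at C3, with a carboxylic acid on its benzene ring, plus a cyclopropyl group at C5; that is case A, `c1(Cl)c(C)[nH:7][c:1]([C:6](=[O:4])[N:2]([c:3]2sc3c(n2)ccc(C(=O)O)c3)[CH:5]2CC2)c1Cl`. Case B, `[C@H]([NH:8][C:9]([C@H:10]([N:14]([c:11]1ccc(-c2ccccc2)cc1)[C:15]([CH:13](Cl)Cl)=[O:12])c1cnccc1)=O)(C)c1ccccc1`, has a biphenyl on N14 through C11, while C10 on the same nitrogen carries a pyridine ring and the amide carbon C9, whose nitrogen holds H8 and a phenylethyl group. In each the step is a rotation about the carbon-nitrogen bond of an N-aryl amide. Both moving nitrogens hold three carbons: the carbonyl carbon, an aromatic ring carbon and a branched carbon bearing one hydrogen. The carbonyl partner differs, a pyrrole ring carbon in case A and the dichloromethyl carbon C13 in case B, and case B alone has a second amide in its chain. What I track at each axis is the carbonyl oxygen and which nitrogen group faces it. OrbMol v2 (a neural network potential) provided energies and structures. In the starting form C3 of case A stands on the side of O4, and in the final form C5 does. Energies are gas-phase electronic energy, counted from the starting form. The computation finds a 6.9 kcal/mol barrier for case A and 3.1 kcal/mol for the reverse step of case A. One starting conformer of each molecule was followed. The end of case A lies 3.8 kcal/mol above the start. In the starting form the torsion O4-C6-N2-C5 of case A is about 160°, at the top of the barrier 98°, in the final form about 15°. The torsion O4-C6-N2-C3 of case A reads -96° at the top of the barrier, against about -20° in the starting form and about -160° in the final form. At the top of the barrier C3 and C5 of case A straddle the carbonyl plane and lean away from O4. What does the axis itself do? C6-N2 of case A reads 1.44 Å at the top of the barrier, against 1.38 Å in the starting form and 1.39 Å in the final form. At the top of the barrier the total of the bond angles around N2 of case A comes to about 360°; it is 360° in the starting form and 360° in the final form. C6-O4 of case A reads 1.21 Å at the top of the barrier, against 1.22 Å in the starting form and 1.22 Å in the final form. C6-C1 of case A is 1.47 Å in the starting form, 1.45 Å at the top of the barrier and 1.48 Å in the final form. C1-C6 of case A turns as well on the way: the tilt about C1-C6, counted from flat, of case A reads about 5° at the top of the barrier, against about 25° in the starting form and about 25° in the final form. OrbMol v2 imitates ωB97M-V with def2-TZVPD. Over to the other drawing. In the starting form C10 of case B stands on the side of O12, and in the final form C11 does. The same procedure yields a barrier of 17.3 kcal/mol for case B and a barrier of 11.1 kcal/mol for the way back of case B. The step of case B ends 6.2 kcal/mol above its start. Each molecule has a single located transition state here, and others may exist. In the starting form the torsion O12-C15-N14-C10 of case B is about -5°, at the top of the barrier 76°, in the final form about 180°. At the top of the barrier the dihedral angle O12-C15-N14-C11 of case B comes to -60°; it is about 165° in the starting form and about 10° in the final form. At the top of the barrier both groups on N14 of case B lean toward O12, one on each face of the carbonyl plane. C15-N14 of case B goes from 1.35 Å in the starting form to 1.42 Å at the top of the barrier and to 1.36 Å in the final form. The angle sum at N14 of case B goes from 359° in the starting form to about 345° at the top of the barrier and to 359° in the final form. At the top of the barrier C15-O12 of case B comes to 1.20 Å; it is 1.22 Å in the starting form and 1.21 Å in the final form. C15-C13 of case B is 1.53 Å at all three points. Now follow the amide hydrogen on the chain. H8···O12 of case B is 2.1 Å in the starting form, 4.3 Å at the top of the barrier and 3.7 Å in the final form. The distance H8···N14 of case B goes from 2.8 Å in the starting form to 2.3 Å at the top of the barrier and to 2.5 Å in the final form. A turn about C9-C10 of case B comes with the motion. The group joined through C10-N14 of case B turns as well. Case B has the higher barrier, 10.4 kcal/mol above that of case A. Keep both drawings in view when reading that gap. The molecules differ in more than the groups beside the axis.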